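Question: for the addition of `C=CC[N:3]=[N+:5]=[N-:8]` to `[CH2:6]=[C:4](C)CC`, which gives `C=CCN1C[C@@](C)(CC)N=N1`, how does the computed barrier depend on the level at which the energy is evaluated?

Two bonds have to be made. N3-C6 forms between the substituted nitrogen of the azide and the methylene end of the alkene. N8-C4 forms between the terminal nitrogen and the alkene carbon that carries the methyl and the ethyl group. No bond breaks outright. C6-C4 drops to a single bond, and N3-N5 drops to a single bond as well. In the product N5 and N8 are joined by a double bond, and the allyl group stays on N3, untouched. With labels the step reads `C=CC[N:3]=[N+:5]=[N-:8].CC[C:4](C)=[CH2:6]>>C=CC[N:3]1[N:5]=[N:8][C@:4](C)(CC)[CH2:6]1`. At the saddle point the reacting atoms N3, N5, N8, C4 and C6 form a ring of five atoms.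

The saddle point and the minima on both sides were optimised at B3LYP-D3(BJ)/def2-SVP in the gas phase; each of the other levels is a single point on those structures. What is open is this: how high is the barrier at the level of the geometries, what do the other levels give for the same structures, and by how much does each differ from the first?

As a convention, energies are given in electronic energy at B3LYP-D3(BJ)/def2-SVP in the gas phase, unless something else is named, and a barrier is counted from the separated molecules. At the level of the geometries the approach of the two molecules costs a 14.9 kcal/mol barrier in electronic energy above the separated molecules at B3LYP-D3(BJ)/def2-SVP in the gas phase. The first single-point evaluation yields a 20.7 kcal/mol barrier in electronic energy above the separated molecules at M06-2X/6-311+G(d,p)//B3LYP-D3(BJ)/def2-SVP in the gas phase. The second one yields a 14.9 kcal/mol barrier in electronic energy above the separated molecules at PBE0-D3(BJ)/def2-SVP//B3LYP-D3(BJ)/def2-SVP in the gas phase.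

The reaction energies come next, in the same order of levels. For the geometries' own level the calculation finds a -29.4 kcal/mol reaction energy in electronic energy between the separate, relaxed molecules of the two sides at B3LYP-D3(BJ)/def2-SVP in the gas phase. Then comes a -33.2 kcal/mol reaction energy in electronic energy between the separate, relaxed molecules of the two sides at M06-2X/6-311+G(d,p)//B3LYP-D3(BJ)/def2-SVP in the gas phase. The third value is a -37.0 kcal/mol reaction energy in electronic energy between the separate, relaxed molecules of the two sides at PBE0-D3(BJ)/def2-SVP//B3LYP-D3(BJ)/def2-SVP in the gas phase.

Now the shifts of the barrier. Set against B3LYP-D3(BJ)/def2-SVP, M06-2X/6-311+G(d,p)//B3LYP-D3(BJ)/def2-SVP raises the barrier, counted from the separated molecules, by 5.8 kcal/mol, both in electronic energy in the gas phase. Set against B3LYP-D3(BJ)/def2-SVP, PBE0-D3(BJ)/def2-SVP//B3LYP-D3(BJ)/def2-SVP moves the barrier, counted from the separated molecules, by 0.0 kcal/mol, which counts as about the same, both in electronic energy in the gas phase.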